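How far does the barrier of this step differ from one level of theory to the next?

Let us start from the drawing, before any energy. The reaction is `C[C:5](=[CH2:9])[C:4](c1ccc(Cl)cc1)=[N+:6]=[N-:8]>>C[C:5]1=[C:4](c2ccc(Cl)cc2)[N:6]=[N:8][CH2:9]1`. On the left, C4 carries a chlorophenyl ring and the diazo group, with N6 as the inner nitrogen and N8 as the outer end. Next to C4 stands C5, which bears a methyl group and is double-bonded to the methylene end C9. The outer nitrogen N8 and the methylene carbon C9 are the two ends of this chain, and on the right they are joined: C9-N8 forms. With that new bond a five-membered ring closes, made of C4, C5, C9, N8 and N6. In the same step, C5-C4 rises to a double bond, and C9-C5 and C4-N6 each drop to a single bond. As drawn, from left to right, this step is a 1,5-electrocyclisation of a vinyldiazo compound to a 3H-pyrazole.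

The saddle point and the minima on both sides were optimised at B3LYP-D3(BJ)/def2-SVP, and every other level is a single point on those geometries. Here the level is B3LYP-D3(BJ)/def2-SVP in the gas phase, energies are told in electronic energy and a barrier is measured from the reactant at its lowest located minimum, save where something else is named. Three questions are open. What does going from the geometry's own level to each of the other three do to the barrier? How high does the barrier stand at each level? And what energy separates the chain on the left from the ring on the right?

We take the shifts one level at a time. Set against B3LYP-D3(BJ)/def2-SVP, M06-2X/6-31G(d)//B3LYP-D3(BJ)/def2-SVP raises the barrier, counted from the reactant at its lowest located minimum, by 2.7 kcal/mol; both barriers are in electronic energy in the gas phase. Turning to the next level, set against B3LYP-D3(BJ)/def2-SVP, ωB97M-V/def2-TZVP//B3LYP-D3(BJ)/def2-SVP moves the barrier, counted from the reactant at its lowest located minimum, by 1.0 kcal/mol: the two values count as about the same; both barriers are in electronic energy in the gas phase. For the last of the three, set against B3LYP-D3(BJ)/def2-SVP, ωB97X-D/def2-SVP//B3LYP-D3(BJ)/def2-SVP raises the barrier, counted from the reactant at its lowest located minimum, by 2.0 kcal/mol; both barriers are in electronic energy in the gas phase.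

A barrier for this step is always a barrier at a named level, so now come the barriers themselves, level by level. On the geometries optimised at B3LYP-D3(BJ)/def2-SVP, the saddle point's and those of the minima on both sides, the barrier in electronic energy above the reactant at its lowest located minimum in the gas phase comes to 23.8 kcal/mol at B3LYP-D3(BJ)/def2-SVP, 26.5 kcal/mol at M06-2X/6-31G(d), 24.8 kcal/mol at ωB97M-V/def2-TZVP and 25.8 kcal/mol at ωB97X-D/def2-SVP.

That leaves the energy of the step from end to end. The calculation arrives at a reaction energy of -10.9 kcal/mol at B3LYP-D3(BJ)/def2-SVP in the gas phase, in electronic energy, between the reactant and the product, each at its lowest located minimum. The next two levels give a reaction energy of -16.3 kcal/mol at M06-2X/6-31G(d)//B3LYP-D3(BJ)/def2-SVP in the gas phase, in electronic energy, between the reactant and the product, each at its lowest located minimum and a reaction energy of -16.6 kcal/mol at ωB97M-V/def2-TZVP//B3LYP-D3(BJ)/def2-SVP in the gas phase, in electronic energy, between the reactant and the product, each at its lowest located minimum. Finally, the remaining level yields a reaction energy of -16.1 kcal/mol at ωB97X-D/def2-SVP//B3LYP-D3(BJ)/def2-SVP in the gas phase, in electronic energy, between the reactant and the product, each at its lowest located minimum.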